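I start with the drawing and take it atom by atom: `O=C1CC[N+:3](=[CH2:9])[N-:1]1.COB(OC)[CH:7]=[CH2:6]>>COB(OC)[C@H:7]1[N:1]2C(=O)CC[N:3]2[CH2:9][CH2:6]1`. The left-hand molecule, `[CH2:9]=[N+:3]1CCC(=O)[N-:1]1`, is a five-membered ring with a carbonyl group. N1 is the anionic nitrogen, and it sits on the carbonyl carbon. N3 is the cationic nitrogen. It is bonded to N1 and holds C9, a methylene end, by a double bond. Two methylene groups link N3 to the carbonyl carbon and complete the ring. That settles the left-hand side.

The right-hand molecule, `[CH2:6]=[CH:7]B(OC)OC`, is an alkene. C7 carries the dimethoxyboryl group. C6 is the methylene end. Now I know what stands on each reacting atom.

The step drawn here, read from left to right, is a 1,3-dipolar cycloaddition of an azomethine imine to an alkene.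

I write down the changes one at a time. C9-C6 forms. N1-C7 forms. C9-N3 drops to a single bond. C6-C7 drops to a single bond. I check this against the right-hand side of the drawing. The product, `COB(OC)[C@@H:7]1[CH2:6][CH2:9][N:3]2CCC(=O)[N:1]12`, holds two five-membered rings that share a nitrogen-nitrogen bond. Going round the new ring, I pass N1, C7, C6, C9 and N3. C7 keeps its boron group. The path I follow runs through the exo transition state.

Now I turn to the calculation and fix my terms. The bond orders are of Wiberg's kind, in the IAO basis. The setting, unless another is named: electronic energy, B3LYP-D3(BJ)/def2-SVP, the gas phase, with a barrier measured from the complex of the two partners.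

I take the atoms of the two new bonds, C9 with C6 and N1 with C7, and I look at them on the path: the point at 25% of the stretch of the path in which the bonds change has an electronic energy at B3LYP-D3(BJ)/def2-SVP in the gas phase of 8.4 kcal/mol above the complex of the two partners, with 2.27 Å for C9-C6 (bond order 0.26), 2.47 Å for N1-C7 (0.14).

How high is the barrier? The calculation finds a barrier that comes to 9.8 kcal/mol above the complex of the two partners, in electronic energy at B3LYP-D3(BJ)/def2-SVP in the gas phase. Beside it stands a barrier that comes to 12.9 kcal/mol above the complex of the two partners, in electronic energy at ωB97M-V/def2-TZVP//B3LYP-D3(BJ)/def2-SVP in the gas phase.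

Where does the transition state lie? 37% of the stretch of the path in which the bonds change lies before the transition state. And how do I class that position? At the transition state the two forming bonds stand, on average, at 34% of their change in bond order; under 40% counts as early and over 60% as late, so it is early; the per cent of the stretch measures something else, the place on the way.

Which of the two new bonds has come further at that saddle point? At the transition state, C9-C6 is further along than N1-C7.

Do C9-C6 and N1-C7 change together or one after the other? Along the path C9-C6 changes before N1-C7. And where on the way does each bond reach the middle of its change? C9-C6 is half changed at 40% of the stretch of the path in which the bonds change, and N1-C7 is half changed at 63% of that stretch. The path has a single stage.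

I go back to the same four atoms, C9, C6, N1 and C7, on the far side of the saddle point: the point at 75% of the stretch of the path in which the bonds change has an electronic energy at B3LYP-D3(BJ)/def2-SVP in the gas phase of 5.3 kcal/mol below the complex of the two partners, with 1.58 Å for C9-C6 (bond order 0.93), 1.97 Å for N1-C7 (0.63).

The point at 75% of that stretch is not the path's end: its energy stands 24.0 kcal/mol above the minimum at the product end of the path. The whole step comes with a reaction energy of -29.3 kcal/mol between the minima at the two ends of the path, in electronic energy at B3LYP-D3(BJ)/def2-SVP in the gas phase.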